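Study notes, one step, reading it off the drawing first: `CC(=O)OC[C:3]1([C:5](=[O:1])[N-:9][Br:2])CCC1>>CC(=O)OC[C:3]1([N:9]=[C:5]=[O:1])CCC1.[Br-:2]`. The reactant has a four-membered carbon ring. C3 is a ring member with four carbon neighbours: its two ring partners, a methylene arm ending in the ester group, and C5. C5 is a carbonyl carbon double-bonded to O1 and single-bonded to N9. N9 carries the formal negative charge and the bromine, Br2. On the right, N9 sits on C3, and the chain C3, N9, C5, O1 ends in two double bonds. Bromine has left as a free ion, and the negative charge is now on it. So, from left to right, C3-N9 forms, C3-C5 breaks and N9-Br2 breaks, and C5-N9 rises to a double bond. The ester arm and the ring keep all their drawn bonds.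

The step drawn here, read from left to right, is a Hofmann rearrangement of an N-haloamide anion to an isocyanate and a halide ion.

Open questions for later me: how high is the saddle point between these two ends, what happens to that height as the kind of energy changes, and where does the step end up?

The setting, unless another is named: electronic energy, ωB97M-V/def2-TZVP//B3LYP-D3(BJ)/ma-def2-SVP (with p functions on hydrogen), a conductor-like polarizable continuum model of water, with a barrier measured from the reactant at its lowest located minimum; the geometries were optimised in that medium too.

Starting from the bare end of the ladder, the saddle point has a barrier that comes to 20.2 kcal/mol in electronic energy above the reactant at its lowest located minimum at ωB97M-V/def2-TZVP//B3LYP-D3(BJ)/ma-def2-SVP (with p functions on hydrogen) in a conductor-like polarizable continuum model of water. The next rung is vibrational zero-point motion, and here the step has a barrier that comes to 18.5 kcal/mol in electronic energy with zero-point energy above the reactant at its lowest located minimum at ωB97M-V/def2-TZVP//B3LYP-D3(BJ)/ma-def2-SVP (with p functions on hydrogen) in a conductor-like polarizable continuum model of water. On the enthalpy rung the step shows a barrier that comes to 18.9 kcal/mol in enthalpy above the reactant at its lowest located minimum at ωB97M-V/def2-TZVP//B3LYP-D3(BJ)/ma-def2-SVP (with p functions on hydrogen) in a conductor-like polarizable continuum model of water.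

The free energy of activation is the difference in Gibbs free energy between the transition state and the reactant, the quantity that enters a transition-state rate expression.

With every mode treated harmonically, the step has a barrier that comes to 17.7 kcal/mol in free energy (harmonic, 1 atm) above the reactant at its lowest located minimum at ωB97M-V/def2-TZVP//B3LYP-D3(BJ)/ma-def2-SVP (with p functions on hydrogen) in a conductor-like polarizable continuum model of water. Giving the low modes their own treatment, the step has a barrier that comes to 18.1 kcal/mol in free energy (low modes after Grimme, 1 atm) above the reactant at its lowest located minimum at ωB97M-V/def2-TZVP//B3LYP-D3(BJ)/ma-def2-SVP (with p functions on hydrogen) in a conductor-like polarizable continuum model of water. The last switch is the standard state, and the harmonic version there carries a barrier that comes to 17.7 kcal/mol in free energy (harmonic, 1 M) above the reactant at its lowest located minimum at ωB97M-V/def2-TZVP//B3LYP-D3(BJ)/ma-def2-SVP (with p functions on hydrogen) in a conductor-like polarizable continuum model of water. The low-mode version carries a barrier that comes to 18.1 kcal/mol in free energy (low modes after Grimme, 1 M) above the reactant at its lowest located minimum at ωB97M-V/def2-TZVP//B3LYP-D3(BJ)/ma-def2-SVP (with p functions on hydrogen) in a conductor-like polarizable continuum model of water.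

Now the far end of the path. The step has a -43.8 kcal/mol reaction energy in electronic energy between the minima at the two ends of the path at ωB97M-V/def2-TZVP//B3LYP-D3(BJ)/ma-def2-SVP (with p functions on hydrogen) in a conductor-like polarizable continuum model of water. It also has a -46.3 kcal/mol reaction energy in electronic energy between the minima at the two ends of the path at B3LYP-D3(BJ)/ma-def2-SVP (with p functions on hydrogen) in a conductor-like polarizable continuum model of water.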